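`C[N+:6](C)([C@@H:9](c1ccc(Br)cc1)[CH:7]=[CH2:5])[O-:8]`

How does the group on C9 alter the barrier when the nitrogen-oxygen unit moves across an allyl chain from C9 to C5, and which other quantities change along with that barrier?

In every member, C9 is bonded to N6, to C7, to one hydrogen and to the group that varies. N6 bears two methyl groups and the oxide oxygen O8, with a formal positive charge on N6 and a formal negative charge on O8. C7 is the inner carbon of a vinyl unit whose terminal methylene is C5. The 4-bromophenyl reactant, `C=C[C@H](c1ccc(Br)cc1)[N+](C)(C)[O-]`, serves as the example, and its whole change is `C[N+:6](C)([C@@H:9](c1ccc(Br)cc1)[CH:7]=[CH2:5])[O-:8]>>C[N:6](C)[O:8][CH2:5]/[CH:7]=[CH:9]\c1ccc(Br)cc1`. In all four members C5-O8 forms and C9-N6 breaks in the same step. C5-C7 drops to a single bond and C7-C9 rises to a double bond. N6 and O8 stay bonded, and N6 keeps its two methyl groups.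

Only the group on C9 differs. C9 is itself a reacting atom, the carbon that loses nitrogen. The members fall into two pairs as drawn. The 4-bromophenyl member and the pentafluorophenyl member, `[CH2:5]=[CH:7][C@@H:9](c1c(F)c(F)c(F)c(F)c1F)[N+:6](C)(C)[O-:8]`, have a benzene ring bonded directly to C9, with one bromine para to that bond in the former and fluorine on all five remaining ring carbons in the latter. The isobutyl member, `[CH2:5]=[CH:7][C@H:9](CC(C)C)[N+:6](C)(C)[O-:8]`, and the acetoxymethyl member, `[CH2:5]=[CH:7][C@@H:9](COC(C)=O)[N+:6](C)(C)[O-:8]`, have a methylene carbon on C9. In the isobutyl member that methylene leads to a branched carbon with two methyl groups, and in the acetoxymethyl member it is bonded to the oxygen of an ester group. In the products of the first pair the ring is bonded directly to the new double bond, while in the second pair the methylene stands between that bond and the rest of the group.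

From these structures alone, a forecaster would weigh what each group does to C9. The forecaster reasoned that C9 would take on partial positive character as it loosened from N6. It reasoned that a group conjugating with the forming double bond should help most. The forecaster expected that the 4-bromophenyl member would have the lowest barrier, since its ring would conjugate and its bromine would withdraw only mildly. The forecaster argued that five fluorines would pull electron density from C9, so the pentafluorophenyl member should sit above the 4-bromophenyl member. It judged that conjugation would still keep that member below both non-aryl members. The forecaster thought that the isobutyl group would offer no conjugation and only mild inductive donation, and that this member would lie above both aryl members. The forecaster reasoned that the ester oxygen of the acetoxymethyl group would withdraw inductively with no conjugation, and that this member would have the highest barrier of all.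

The calculation now takes over from the drawn structures, and unless something else is named, an energy here is an electronic energy at ωB97M-V/def2-TZVP on geometries from B3LYP-D3(BJ)/def2-SVP in the gas phase, and a barrier is counted from the reactant at its lowest located minimum. The blind forecast that the barriers would rise in the order the 4-bromophenyl member, the pentafluorophenyl member, the isobutyl member and the acetoxymethyl member does not hold: in rising order of the barrier in electronic energy above the reactant at its lowest located minimum at ωB97M-V/def2-TZVP//B3LYP-D3(BJ)/def2-SVP in the gas phase: the pentafluorophenyl member, 20.0 kcal/mol; the 4-bromophenyl member, 22.7 kcal/mol; the isobutyl member, 24.5 kcal/mol; the acetoxymethyl member, 26.6 kcal/mol. Across the four members the calculation leaves a range of 6.6 kcal/mol between the lowest and the highest value of the barrier in electronic energy above the reactant at its lowest located minimum at ωB97M-V/def2-TZVP//B3LYP-D3(BJ)/def2-SVP in the gas phase in the series.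

Which other quantity changes from member to member? For the whole reaction, in rising order of the reaction energy in electronic energy between the separate, relaxed molecules of the two sides at ωB97M-V/def2-TZVP//B3LYP-D3(BJ)/def2-SVP in the gas phase: the pentafluorophenyl member, -16.9 kcal/mol; the 4-bromophenyl member, -12.7 kcal/mol, and the isobutyl member, -12.2 kcal/mol, about the same; the acetoxymethyl member, -10.6 kcal/mol. Does the reaction energy go along with the barrier in these four members?

Among the four members, in every pair that differs in both, the lower barrier in electronic energy above the reactant at its lowest located minimum at ωB97M-V/def2-TZVP//B3LYP-D3(BJ)/def2-SVP in the gas phase goes with the lower reaction energy between the separate, relaxed molecules of the two sides; in one further pair the barrier differs though the reaction energy does not.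

The next place to look is the bonds at the transition state. By bond order is meant the Wiberg bond order in the IAO basis, by charge the IAO charge, at B3LYP-D3(BJ)/def2-SVP. For the bond that breaks, in rising order of the share of its change in bond order that C9-N6 has made at the transition state: the pentafluorophenyl member, 46%; the 4-bromophenyl member, 54%; the acetoxymethyl member, 62%, and the isobutyl member, 63%, about the same. For the bond that forms, in rising order of the share of its change in bond order that C5-O8 has made at the transition state: the pentafluorophenyl member, 9%, and the 4-bromophenyl member, 12%, about the same; the acetoxymethyl member, 28%, and the isobutyl member, 29%, about the same. Does the share made by C5-O8 go along with the barrier?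

Among the four members, in every pair that differs in both, the lower barrier in electronic energy above the reactant at its lowest located minimum at ωB97M-V/def2-TZVP//B3LYP-D3(BJ)/def2-SVP in the gas phase goes with the smaller share of its change in bond order that C5-O8 has made at the transition state; in two further pairs the barrier differs though that share does not.

The next view is the position of each transition state along the path. For the aryl pair, the transition state of the pentafluorophenyl member is early and the transition state of the 4-bromophenyl member is early. For the other pair, the transition state of the isobutyl member is central and the transition state of the acetoxymethyl member is central. Inside each transition state the two bonds can also be set against each other. C9-N6 is further along than C5-O8 at the transition state of the 4-bromophenyl member, and at the transition state of the pentafluorophenyl member, C9-N6 is further along than C5-O8. C9-N6 is further along than C5-O8 at the transition state of the acetoxymethyl member, and at the transition state of the isobutyl member, C5-O8 is less advanced than C9-N6.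

Charges come next. At the terminal carbon of the allyl chain, in rising order of the charge on C5 at the transition state: the 4-bromophenyl member, -0.24 e, and the pentafluorophenyl member, -0.23 e, about the same; the acetoxymethyl member, -0.20 e, and the isobutyl member, -0.20 e, about the same. At the nitrogen that stays with the oxygen, in rising order of the charge on N6 at the transition state: the isobutyl member, 0.15 e, and the acetoxymethyl member, 0.16 e, about the same; the 4-bromophenyl member, 0.22 e, and the pentafluorophenyl member, 0.24 e, about the same. Does the charge on N6 go along with the barrier?

Among the four members, in every pair that differs in both, the lower barrier in electronic energy above the reactant at its lowest located minimum at ωB97M-V/def2-TZVP//B3LYP-D3(BJ)/def2-SVP in the gas phase goes with the more positive charge on N6 at the transition state; in two further pairs the barrier differs though that charge does not.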